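Exam question: what is the barrier of the step below, and what number does it take in each kind of energy and at each level of theory on the same geometries?

Read from the drawing, the reaction is `CC(=O)[N-:9][N+:3](C)=[CH2:7].FC(F)[C:8]#[CH:6]>>CC(=O)[N:9]1[N:3](C)[CH2:7][CH:6]=[C:8]1C(F)F`. An acetyl group sits on N9, which carries a formal negative charge. N3, its neighbour, carries a methyl group and a formal positive charge, and a double bond joins it to the methylene end C7. In the other reactant, C6 is the alkyne carbon that bears a hydrogen, and C8 bears the difluoromethyl group. Two bonds form, C7-C6 and N9-C8, so a ring closes through N3. C7-N3 drops to a single bond, and C6-C8 goes from a triple bond to a double bond. The product `CC(=O)N1C(C(F)F)=CCN1C` holds a five-membered ring.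

The step drawn here, read from left to right, is a 1,3-dipolar cycloaddition of an azomethine imine to an alkyne.

How high does the saddle point of this step stand? And what becomes of that number as each thermal term is brought in, and as the level changes?

For the numbers, here the level is ωB97M-V/def2-TZVP//B3LYP-D3(BJ)/def2-SVP in the gas phase, energies are told in electronic energy and a barrier is measured from the separated molecules, save where something else is named. The calculation gives the step a barrier of 8.7 kcal/mol at ωB97M-V/def2-TZVP//B3LYP-D3(BJ)/def2-SVP in the gas phase, in electronic energy, above the separated molecules. Zero-point energy comes in next, and the step then has a barrier of 9.7 kcal/mol at ωB97M-V/def2-TZVP//B3LYP-D3(BJ)/def2-SVP in the gas phase, in electronic energy with zero-point energy, above the separated molecules. Passing to enthalpy, the saddle point shows a barrier of 9.3 kcal/mol at ωB97M-V/def2-TZVP//B3LYP-D3(BJ)/def2-SVP in the gas phase, in enthalpy, above the separated molecules. Free energy brings a barrier of 22.3 kcal/mol at ωB97M-V/def2-TZVP//B3LYP-D3(BJ)/def2-SVP in the gas phase, in free energy (harmonic, 1 atm), above the separated molecules.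

The treatment of low modes after Grimme gives each vibration an entropy between that of a harmonic oscillator and that of a free rotor, closer to the rotor the softer the vibration, while zero-point energy and enthalpy stay harmonic. With this treatment the step has a barrier of 23.0 kcal/mol at ωB97M-V/def2-TZVP//B3LYP-D3(BJ)/def2-SVP in the gas phase, in free energy (low modes after Grimme, 1 atm), above the separated molecules. Turning to the standard state, the harmonic treatment gives a barrier of 20.4 kcal/mol at ωB97M-V/def2-TZVP//B3LYP-D3(BJ)/def2-SVP in the gas phase, in free energy (harmonic, 1 M), above the separated molecules. The treatment of low modes gives a barrier of 21.1 kcal/mol at ωB97M-V/def2-TZVP//B3LYP-D3(BJ)/def2-SVP in the gas phase, in free energy (low modes after Grimme, 1 M), above the separated molecules.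

What do other levels give on unchanged structures? In the calculation, on the geometries optimised at B3LYP-D3(BJ)/def2-SVP, the saddle point's and those of the minima on both sides, the barrier in electronic energy above the separated molecules in the gas phase comes to 3.9 kcal/mol at B3LYP-D3(BJ)/def2-SVP, 11.4 kcal/mol at B3LYP/6-31G(d), 7.6 kcal/mol at M06-2X/6-311+G(d,p), 8.7 kcal/mol at ωB97X-D/6-311+G(d,p) and 8.7 kcal/mol at ωB97M-V/def2-TZVP. Measured against the level of the geometries, going from B3LYP-D3(BJ)/def2-SVP to B3LYP/6-31G(d)//B3LYP-D3(BJ)/def2-SVP, in electronic energy in the gas phase, raises the barrier, counted from the separated molecules, by 7.5 kcal/mol. Likewise, going from B3LYP-D3(BJ)/def2-SVP to M06-2X/6-311+G(d,p)//B3LYP-D3(BJ)/def2-SVP, in electronic energy in the gas phase, raises the barrier, counted from the separated molecules, by 3.7 kcal/mol. In the same way, going from B3LYP-D3(BJ)/def2-SVP to ωB97X-D/6-311+G(d,p)//B3LYP-D3(BJ)/def2-SVP, in electronic energy in the gas phase, raises the barrier, counted from the separated molecules, by 4.8 kcal/mol.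

Where does the step lead? The step ends with a reaction energy of -54.2 kcal/mol at ωB97M-V/def2-TZVP//B3LYP-D3(BJ)/def2-SVP in the gas phase, in electronic energy, between the minima at the two ends of the path. The calculation also gives a reaction energy of -53.6 kcal/mol at B3LYP-D3(BJ)/def2-SVP in the gas phase, in electronic energy, between the minima at the two ends of the path.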